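In `COC(=O)[CH-:4][S@@+:9](C)[CH2:3][C:8](c1ccco1)=[CH2:7]>>COC(=O)[C@@H:4]([CH2:7][C:8](c1ccco1)=[CH2:3])[S:9]C`, C7-C4 has to form and C3-S9 has to break. The step drawn here, read from left to right, is a [2,3]-sigmatropic rearrangement of an allylic sulfonium or ammonium ylide. The reactant `[CH2:7]=[C:8]([CH2:3][S@+:9](C)[CH-:4]C(=O)OC)c1ccco1` is neutral overall, with a formal positive charge on S9 and a formal negative charge on C4, two atoms bonded to each other. S9 bears three carbon substituents, namely C4, C3 and a methyl group, and it is a stereocentre as drawn. C4 carries one hydrogen and a methyl ester group, attached through its carbonyl carbon. C3 is a methylene group joining S9 to C8. C8 is an alkene carbon: it bears a furan ring, attached through the ring carbon next to the ring oxygen, and it is double-bonded to the terminal methylene C7. The chain C4, S9, C3, C8, C7 has five atoms, and its two ends, C4 and C7, are the atoms that become bonded. Between the two drawings, C7-C8 drops to a single bond and C8-C3 rises to a double bond. In the product `[CH2:3]=[C:8]([CH2:7][C@@H:4]([S:9]C)C(=O)OC)c1ccco1` the formal charges are gone. C4 is a stereocentre bearing hydrogen, the ester group, S9 and the new bond to C7; S9 is a neutral sulfur bearing C4 and the methyl group; C7 is a methylene group between C4 and C8, and C3 is the terminal methylene of the alkene. The geometries come from B3LYP-D3(BJ)/def2-SVP; the barriers, electronic energies in the gas phase, count from the reactant at its lowest located minimum. This step's barrier is 10.4 kcal/mol at B3LYP/def2-SVP and 9.4 kcal/mol at B3LYP-D3(BJ)/def2-SVP: it moves by -1.0 kcal/mol. The moves of 67 steps computed alike in its class have the median -0.6 kcal/mol; eight of ten of those steps lie between -1.4 kcal/mol and +0.2 kcal/mol: this step lies inside that span. The class moves by -0.6 kcal/mol in the median, by less than its allowance; on a single step the median may help or not; for a next step computed alike expect the barrier at B3LYP-D3(BJ)/def2-SVP within 0.8 kcal/mol of its barrier at B3LYP/def2-SVP plus the class's median: among the steps counted the allowance covered eight of ten or more. Left as they are, this step's two barriers are 1.0 kcal/mol apart; counting the median in, the sum is 9.8 kcal/mol, the distance 0.4 kcal/mol: within the allowance. This step is one of the 67 steps counted.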